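`C[n:5]1[n:2][n:4][c:1](-c2ccccc2-c2ccccc2)[n:9]1>>C[N-:5][N+:9]#[C:1]c1ccccc1-c1ccccc1.[N:2]#[N:4]`

`COC(=O)c1ccccc1-[c:1]1[n:4][n:2][n:5](C)[n:9]1>>COC(=O)c1ccccc1[C:1]#[N+:9][N-:5]C.[N:4]#[N:2]`

Taken from left to right as drawn, the one reaction is a loss of dinitrogen from a 2-substituted tetrazole to a nitrile imine and so is the other.

In the phenyl member and the methoxycarbonyl member alike, the left-hand side is one molecule: a five-membered tetrazole ring with a methyl group on one ring nitrogen and a benzene ring on the ring carbon. In the labelling used for both, that carbon is C1, the methyl group stands on N5, and the ring runs C1, N4, N2, N5, N9 and back to C1. The right-hand side of each member holds two molecules. One is dinitrogen, made up of N2 and N4. The other is an open chain: N5 bears a formal negative charge and is joined to N9, and N9 bears a formal positive charge and is joined to C1. The bonds C1-N4 and N5-N2 are lost. No pair of atoms is newly joined on the right-hand side; what it has that the left-hand side has not are the triple bonds drawn for C1-N9 and N2-N4. The one group that is changed is the substituent on the benzene ring: a phenyl group in the phenyl member, a methoxycarbonyl group in the methoxycarbonyl member. It stands further off, on each side: on the ring carbon adjacent to the one bonded to C1, with two carbons of the benzene ring between it and C1.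

One definition serves both members: right-hand side less left-hand side, taken between the separate, relaxed molecules of the two sides; the four reaction energies are electronic energies, computed at B3LYP-D3(BJ)/def2-SVP; a difference of 1.0 kcal/mol or less is too close to call; above that, the lower reaction energy is the more negative or less positive one; structures are not part of the comparison: reactants and products are the gas-phase ones in both media.

Taken in the gas phase, the reaction energy is 23.1 kcal/mol in the phenyl member's case and 21.5 kcal/mol in the methoxycarbonyl member's, so that the methoxycarbonyl member lies 1.6 kcal/mol lower.

The phenyl member has a reaction energy of 26.4 kcal/mol in a conductor-like polarizable continuum model of acetonitrile, the methoxycarbonyl member one of 24.8 kcal/mol: the methoxycarbonyl member is lower in reaction energy by 1.6 kcal/mol.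

The difference, the methoxycarbonyl member's reaction energy less the phenyl member's, is itself a reaction energy: that of a formal exchange, the methoxycarbonyl member's reaction run forwards and the phenyl member's run backwards.

From the gas phase to the conductor-like model of acetonitrile, +3.3 kcal/mol is the shift of the phenyl member's reaction energy and +3.3 kcal/mol that of the methoxycarbonyl member's; the difference is -1.6 kcal/mol both times: unchanged to the tenth.

In this class, where 46 pairs of 46 reactions are counted, by size, reaction energies shift by 2.2 kcal/mol in the median and differences change by 0.6 kcal/mol; eight in ten differences change by no more than 1.6 kcal/mol; of 29 pairs with a lower member in the gas phase, that member is still the lower in the conductor-like model of acetonitrile in 23, the other one in none, and the call is too close in 6; that count includes this pair.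

For one more pair from the class, estimate the difference in the conductor-like model of acetonitrile by the one in the gas phase; eight times out of ten the two lie within 1.6 kcal/mol; the lower member stays the lower in 23 of 29 pairs that can be ranked; the 0.6 kcal/mol of a difference compares with 2.2 kcal/mol for a reaction energy on its own: at least double; the accuracy of the continuum model is not what these counts test.

In this pair the difference is the same to the tenth at both settings, within the rule's 1.6 kcal/mol; and the methoxycarbonyl member keeps the lower reaction energy from the gas phase to the conductor-like model of acetonitrile.

How often such an estimate holds was counted on some computed cases of the class; for further cases it may hold less often.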